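A: Start with the groups next to the metal. `[Pd+:5]([c:6]1c(ccnc1)Cc1c2ccccc2n(OCCC)c1)(<-[P:3](C)(C)C)<-[OH:4][B-:2]1([c:1]2ccc(F)cc2)OCCO1>>[Pd:5]([c:6]1c(Cc2c3c(n(OCCC)c2)cccc3)ccnc1)([c:1]1ccc(cc1)F)(<-[OH:4][B:2]1OCCO1)<-[P:3](C)(C)C`

B: Pd5 carries trimethylphosphine through P3. Beside it sit the pyridine ring, held through C6, and the hydroxyl oxygen O4, which also holds B2. That pyridine ring carries a methylene link to an indole whose nitrogen bears a propoxy group.

A: What does B2 hold, and where does its aryl ring go?

B: B2 holds the fluorophenyl ring at C1, the oxygen O4, and the pair of oxygens of an ethanediol ring. C1 leaves B2 for Pd5. The drawing leaves it out, but C1 bridges B2 and Pd5 from the start.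

A: The change drawn is a transmetalation from boron to palladium. Our numbers have a single origin. OrbMol v2 (a neural network potential) produced both geometries and energies. Before those, tell the blind forecast.

B: The forecaster saw palladium as a square-planar cation and placed the negative charge on boron B2. It reasoned that the contact of C1 with Pd5 had already paid for much of the approach, leaving mostly a slide of the aryl ring from boron onto palladium, with O4 as a tether throughout. The phosphine opposite C1 seemed likely to weaken that contact and to make the new bond harder to shorten. Still, it judged that an electrophilic cationic metal and an electron-rich borate carbon would keep the barrier low, with the cost lying mainly in stretching C1-B2 and rotating the aryl ring upright. It placed the saddle point moderately early to central. It then argued that ending the charge separation in the gas phase would drive the step strongly downhill, as boron turned neutral and a strong metal-aryl bond formed. Part of that gain, it reckoned, would be lost as O4 became a weak donor and the aryl groups came to sit side by side.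

A: What did the calculation find for the geometry?

B: At the transition state the four atoms on Pd5 pair off, C1 across from P3 and O4 across from C6. At the transition state Pd5-C1 stands at 2.17 Å; it is 2.48 Å at the start and 2.06 Å at the end. For the forming bond at the saddle point the guess stood at 2.20 Å, 0.03 Å too long. C1-B2 passes from 1.63 Å at the start to 2.01 Å at the saddle point. For the breaking bond at the saddle point the guess was 1.87 Å, 0.14 Å too short. B2-O4 measures 1.46 Å at the saddle point, against 1.55 Å at the start and 1.39 Å at the end. Pd5-P3 is 2.28 Å in the transition structure, against 2.23 Å at the start and 2.34 Å at the end. At the start the angle Pd5-C1-B2 is 82°, at the saddle point 74°. Pd5-O4 is 2.15 Å at the start and 2.16 Å at the saddle point.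

A: What did it find for the energies?

B: The potential mimics ωB97M-V in def2-TZVPD. Its energies come next. Energies are gas-phase electronic energy, measured from the first minimum. The step climbs a 15.0 kcal/mol barrier. The barrier comes from a single starting conformer. The guess of 10.0 kcal/mol for the barrier came out 5.0 kcal/mol too low. The end lies 3.0 kcal/mol above the start. The guess for end minus start, -16.0 kcal/mol, ended up 19.0 kcal/mol too low. The end carries a return barrier of 12.0 kcal/mol.

A: This is a single step of the cycle, from a complex taken as already formed.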